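`[N-:5]=[N+:6]=[O:2].C/[CH:4]=[CH:8]\CC#N>>C[C@H:4]1[O:2][N:6]=[N:5][C@H:8]1CC#N`

`[N-:5]=[N+:6]=[O:2].C/[CH:4]=[CH:8]\[N+](=O)[O-]>>C[C@H:4]1[O:2][N:6]=[N:5][C@H:8]1[N+](=O)[O-]`

Read from left to right, both reactions drawn here are of one class: each is a 1,3-dipolar cycloaddition of nitrous oxide to an alkene.

The single change between the two structures is the group on C8: the cyanomethyl member carries a cyanomethyl group there, and the nitro member carries a nitro group. In the cyanomethyl member a methylene carbon links C8 to the cyano group, whereas in the nitro member the nitrogen of the nitro group is bonded to C8 directly. C8 is itself a reacting atom, one of the two alkene carbons that receive a new bond. The other, C4, carries a methyl group in both members. The three-atom chain of nitrous oxide runs N5, N6, O2, with N6 at its centre. Two bonds form, O2-C4 and N5-C8. C4-C8 drops to a single bond, and O2-N6 drops to a single bond. Each product is a five-membered ring of C4, O2, N6, N5 and C8, with a double bond drawn between N5 and N6, the methyl group on C4 and the varied group on C8.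

The geometries come from B3LYP-D3(BJ)/def2-SVP for both levels; a barrier means, for both members, the height above the separated molecules; every barrier below is an electronic energy in the gas phase; at 1.0 kcal/mol or less a gap counts as too close to call.

At B3LYP/def2-SVP the barrier is 27.9 kcal/mol for the cyanomethyl member and 30.3 kcal/mol for the nitro member; the gap is 2.4 kcal/mol, and the lower barrier is the cyanomethyl member's.

At B3LYP-D3(BJ)/def2-SVP the calculation gives 22.3 kcal/mol for the cyanomethyl member and 25.4 kcal/mol for the nitro member: the two lie 3.1 kcal/mol apart, and the cyanomethyl member has the lower barrier.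

The change from B3LYP/def2-SVP to B3LYP-D3(BJ)/def2-SVP moves the cyanomethyl member's barrier by -5.6 kcal/mol and the nitro member's by -4.9 kcal/mol: the gap (the nitro member's barrier less the cyanomethyl member's) goes from +2.4 kcal/mol to +3.1 kcal/mol and so moves by 0.7 kcal/mol.

Across 214 counted pairs of 201 reactions in this class, the same change of level moves a barrier by 5.6 kcal/mol in the median and a pair's gap by 0.4 kcal/mol, sizes without sign; eight of ten gaps move by 0.8 kcal/mol or less; of the 111 pairs whose gap is called at B3LYP/def2-SVP, the order at B3LYP-D3(BJ)/def2-SVP is the same in 100, the reverse in none and too close to call in 11; this pair is among those counted.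

If a further pair of this class is in question, the gap at B3LYP/def2-SVP stands for the gap at B3LYP-D3(BJ)/def2-SVP, give or take 0.8 kcal/mol in eight cases of ten; a single barrier is another matter: its median move, 5.6 kcal/mol, is at least twice the gap's, 0.4 kcal/mol; none of these numbers says how accurate either level is.

This pair's own move of the gap, 0.7 kcal/mol, lies within the 0.8 kcal/mol that covers eight cases of ten; the order of the two holds, with the cyanomethyl member the lower at B3LYP/def2-SVP as at B3LYP-D3(BJ)/def2-SVP.

How often such an estimate holds was counted on some computed cases of the class; for further cases it may hold less often.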